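In `O=C[C:5]([CH:1]=[CH2:8])=[CH2:6].N#Cc1cccc([CH:3]=[O:7])c1>>N#Cc1cccc([C@@H:3]2[CH2:8][CH:1]=[C:5](C=O)[CH2:6][O:7]2)c1`, two bonds have to be made: C8-C3 and C6-O7. No link between atoms is cut outright. C3-O7 drops to a single bond, C8-C1 drops to a single bond, C5-C6 drops to a single bond, and C1-C5 rises to a double bond.

Which atoms are these? C3 is the aldehyde carbon on the benzene ring that bears the cyano group, and O7 is its oxygen. C8 is the methylene end of the vinyl group, whose other carbon, C1, joins it to C5. C5 carries the formyl group and also the methylene end C6. The product ring runs through C3, C8, C1, C5, C6 and O7: six atoms, one of them oxygen. As drawn, from left to right, this step is a hetero-Diels-Alder reaction of a diene with a heterodienophile.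

Where was the geometry found? The saddle point and the minima on both sides were optimised at B3LYP-D3(BJ)/def2-SVP in gas phase, and each other level here is a single point on those geometries. At the saddle point the reacting atoms form a ring of six atoms, and the shape is endo. Here the level is B3LYP-D3(BJ)/def2-SVP in the gas phase, energies are told in electronic energy and a barrier is measured from the separated molecules, save where something else is named.

What does a change of basis set alone do to the barrier, with the functional of the geometry kept? For the first of the two other basis sets, from B3LYP-D3(BJ)/def2-SVP to B3LYP-D3(BJ)/6-31G(d)//B3LYP-D3(BJ)/def2-SVP the barrier, counted from the separated molecules, moves by 0.8 kcal/mol: the two values count as about the same; both barriers are in electronic energy in the gas phase. For the second, from B3LYP-D3(BJ)/def2-SVP to B3LYP-D3(BJ)/def2-TZVP//B3LYP-D3(BJ)/def2-SVP the barrier, counted from the separated molecules, rises by 3.5 kcal/mol; both barriers are in electronic energy in the gas phase.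

What happens with another functional on the same geometries? It enters at two levels. With the basis set of the geometry, from B3LYP-D3(BJ)/def2-SVP to PBE0-D3(BJ)/def2-SVP//B3LYP-D3(BJ)/def2-SVP the barrier, counted from the separated molecules, falls by 2.5 kcal/mol; both barriers are in electronic energy in the gas phase. With the other basis set of this pair, from B3LYP-D3(BJ)/def2-SVP to PBE0-D3(BJ)/def2-TZVP//B3LYP-D3(BJ)/def2-SVP the barrier, counted from the separated molecules, moves by 0.1 kcal/mol: the two values count as about the same; both barriers are in electronic energy in the gas phase.

One level remains, and it carries yet another functional. From B3LYP-D3(BJ)/def2-SVP to ωB97X-D/def2-TZVP//B3LYP-D3(BJ)/def2-SVP the barrier, counted from the separated molecules, rises by 6.7 kcal/mol; both barriers are in electronic energy in the gas phase.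

Those shifts are differences between levels. How high is the barrier itself at each one? On the geometries optimised at B3LYP-D3(BJ)/def2-SVP, the saddle point's and those of the minima on both sides, the barrier in electronic energy above the separated molecules in the gas phase comes to 15.4 kcal/mol at B3LYP-D3(BJ)/def2-SVP, 14.6 kcal/mol at B3LYP-D3(BJ)/6-31G(d), 18.9 kcal/mol at B3LYP-D3(BJ)/def2-TZVP, 12.9 kcal/mol at PBE0-D3(BJ)/def2-SVP, 15.3 kcal/mol at PBE0-D3(BJ)/def2-TZVP and 22.1 kcal/mol at ωB97X-D/def2-TZVP.

The last question concerns the two ends of the path: what separates the product from the starting molecules at each level? The level of the geometry gives a reaction energy of -27.4 kcal/mol in electronic energy between the separate, relaxed molecules of the two sides at B3LYP-D3(BJ)/def2-SVP in the gas phase. Next stands a reaction energy of -27.2 kcal/mol in electronic energy between the separate, relaxed molecules of the two sides at B3LYP-D3(BJ)/6-31G(d)//B3LYP-D3(BJ)/def2-SVP in the gas phase. Then comes a reaction energy of -21.6 kcal/mol in electronic energy between the separate, relaxed molecules of the two sides at B3LYP-D3(BJ)/def2-TZVP//B3LYP-D3(BJ)/def2-SVP in the gas phase. The second functional brings a reaction energy of -36.6 kcal/mol in electronic energy between the separate, relaxed molecules of the two sides at PBE0-D3(BJ)/def2-SVP//B3LYP-D3(BJ)/def2-SVP in the gas phase, and beside it a reaction energy of -32.3 kcal/mol in electronic energy between the separate, relaxed molecules of the two sides at PBE0-D3(BJ)/def2-TZVP//B3LYP-D3(BJ)/def2-SVP in the gas phase. The series closes with a reaction energy of -28.2 kcal/mol in electronic energy between the separate, relaxed molecules of the two sides at ωB97X-D/def2-TZVP//B3LYP-D3(BJ)/def2-SVP in the gas phase.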